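`COc1ccccc1[S@@:3]([CH2:9][CH:5]=[CH2:1])=[O:2]`

C1-O2 is the bond to be made and C9-S3 the bond to be broken in `COc1ccccc1[S@@:3]([CH2:9][CH:5]=[CH2:1])=[O:2]>>COc1ccccc1[S:3][O:2][CH2:1][CH:5]=[CH2:9]`. As drawn, from left to right, this step is a [2,3]-sigmatropic rearrangement of an allylic sulfoxide or selenoxide (the Mislow-Evans type).

What does the reactant hold at sulfur? S3 bears three groups: the doubly bonded oxygen O2, the allyl chain through its carbon C9, and a benzene ring. That ring carries a methoxy group on the carbon next to the one bonded to S3. S3 is drawn as a stereocentre of defined configuration, and neither S3 nor O2 is drawn with a formal charge.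

What does the chain carry? C9 is a methylene carbon joined to S3 and C5. C5 bears one hydrogen and is doubly bonded to C1, a terminal methylene carbon. The chain has no substituent beyond these hydrogens. O2 and C1 are unbonded in the reactant, and they stand at the two ends of a line of atoms with S3, C9 and C5 between them.

Which other bonds change? C5-C9 rises to a double bond, C1-C5 drops to a single bond, and S3-O2 drops to a single bond. At the saddle point the reacting atoms S3, O2, C1, C5 and C9 form a ring of five atoms.

What is new in the product? O2 now bridges S3 and C1, S3 bears only the benzene ring and O2 and has no stereo mark, and C9 is the terminal methylene carbon. The benzene ring and its methoxy group are drawn unchanged.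

Counted from the reactant at its lowest located minimum: electronic energies, gas phase, geometries from B3LYP-D3(BJ)/def2-SVP throughout. From B3LYP/def2-SVP to B3LYP-D3(BJ)/def2-SVP this step's barrier goes from 12.8 kcal/mol to 12.4 kcal/mol: by -0.4 kcal/mol. For that change the class's median is -0.8 kcal/mol over 63 steps computed alike; eight of ten lie between -1.4 kcal/mol and 0.0 kcal/mol; this step lies inside that span. In eight of ten or more of these steps the class's median, added to the barrier at B3LYP/def2-SVP, gave the barrier at B3LYP-D3(BJ)/def2-SVP to within 0.8 kcal/mol: on a next step of the class computed alike allow for that much. For this step too the sum came within the allowance: 12.0 kcal/mol, 0.4 kcal/mol from its barrier at B3LYP-D3(BJ)/def2-SVP; without the median added the miss is 0.4 kcal/mol; this step is one of the 63 steps counted. With the geometries unchanged, a better level, ωB97M-V/def2-TZVP, gives this step a barrier of 24.5 kcal/mol.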